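Read as drawn, the case is this: `C/[N+:5]([CH2-:7])=[CH:6]\[C:3](C)=O.N#CC[CH:4]=[CH2:2]>>C[N:5]1[CH2:7][C@H:4](CC#N)[CH2:2][C@@H:6]1[C:3](C)=O`. The molecule `[CH2-:7]/[N+:5](C)=[CH:6]/[C:3](C)=O` holds its reacting atoms in a row of three, C7, N5 and C6. C7 is an unsubstituted methylene end that bears the formal negative charge. N5 bears the formal positive charge and a methyl group. C6 carries one hydrogen and an acetyl group, whose carbonyl carbon is C3, so a carbonyl group stands directly next to a reacting carbon. The other molecule, `[CH2:2]=[CH:4]CC#N`, has its double bond between C2 and C4. C2 is an unsubstituted methylene end, while C4 carries one hydrogen and a cyanomethyl group, which places the cyano group one carbon away from C4.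

The step drawn here, read from left to right, is a 1,3-dipolar cycloaddition of an azomethine ylide to an alkene.

Two bonds form, and both join carbon to carbon. C6-C2 is a new bond between the carbon bearing the acetyl group and the methylene end of the alkene. C7-C4 is a new bond between the methylene end of the ylide and the carbon bearing the cyanomethyl group. In the same step, C2-C4 and N5-C6 each drop to a single bond. The drawn structures show nothing breaking outright, and neither new bond touches N5, C3 or the cyano group.

The product, `C[C:3](=O)[C@H:6]1[CH2:2][C@@H:4](CC#N)[CH2:7][N:5]1C`, is a five-membered ring of one nitrogen and four carbons. Going round it from N5, the atoms run C7, C4, C2 and C6, and then back to N5. The formal charges of the ylide are gone from the drawing, and N5 is a neutral ring nitrogen that keeps its methyl group. C6 keeps the acetyl group and C4 keeps the cyanomethyl group, both outside the ring, while C7 and C2 are ring methylene carbons. C4 and C6 are drawn as stereocentres in the product.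

The transition state of this step has the endo shape, with the acetyl carbonyl group s-cis to the reacting N5-C6 double bond. What remains to be asked is how high the barrier stands, how far C6-C2 and C7-C4 have come at the saddle point, and where this step stands among its class.

Counted from the complex of the two partners, the energies are electronic, at B3LYP-D3(BJ)/def2-SVP in the gas phase; how far a bond has come is measured by the share made of its change in Wiberg bond order from end to end of the path. The barrier comes to 7.0 kcal/mol, the reaction energy to -41.7 kcal/mol. At the saddle point C6-C2 measures 2.42 Å (bond order 0.28) and C7-C4 measures 2.28 Å (bond order 0.34). At the saddle point the two forming bonds have come 31% of their way on the mean; its class, 258 steps computed alike, has a median of 27%, with eight of ten from 20% to 30%: this step lies at the upper edge of that span, within a point of its end. These steps split at their median reaction energy, -43.0 kcal/mol: the more downhill half has its saddle points at a median of 26%, the other half at 27%: within a point of each other: in this class the two halves do not part; this step is of the less downhill half. Its class beside two others computed alike, in the order of their median reaction energies; each gives that median and the median of how far the bonds have come at the saddle points: this step's class, 258 steps: -43.0 kcal/mol, 27%; a Wolff rearrangement, 90 steps: -23.2 kcal/mol, 40%; a retro-Diels-Alder loss of an alkyne from a 7-oxanorbornadiene to a furan, 90 steps: +11.2 kcal/mol, 60%. On a next step of this step's class allow for 7 points to either side of the class's median: eight of ten or more of its steps lie within that. For steps of this kind the more reliable ωB97M-V/def2-TZVP puts the reaction energy about 9 kcal/mol lower than B3LYP-D3(BJ)/def2-SVP does, which would make it about -51 kcal/mol for this step. At ωB97M-V/def2-TZVP the median reaction energy for this step's class would be about -52 kcal/mol in place of -43.0 kcal/mol. At ωB97M-V/def2-TZVP the median reaction energy for the Wolff rearrangement would be about -33 kcal/mol in place of -23.2 kcal/mol.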